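`COC[NH2+:1][BH3-:3].C[C@@H](Br)[CH:7]=[O:9]`

Two bonds have to form on this board, H1-O9 and H3-C7, and two have to break, H1-N1 and B3-H3, so let us write the step out in full: `COC[NH2+:1][BH3-:3].C[C@@H](Br)[CH:7]=[O:9]>>COC[NH:1][BH2:3].C[C@@H](Br)[CH2:7][OH:9]`. The step drawn here, read from left to right, is a transfer of two hydrogens from an amine borane to a carbonyl group. We read the left side of the drawing slowly. In the amine borane, N1 bears H1, a second hydrogen and a methoxymethyl group, and it carries a formal positive charge. B3 is bonded to N1, bears H3 and two further hydrogens, and carries a formal negative charge. In the other molecule, C7 is the aldehyde carbon, doubly bonded to O9, and beside it stands a stereocentre with a bromine and a methyl group. On the right side of the drawing, the former H3 sits on C7 and the former H1 sits on O9, so C7-O9 drops to a single bond. H3 passes from boron to carbon, and H1 passes from nitrogen to oxygen. The drawing leaves the path itself open, and we ask our questions as we go along it.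

We need two conventions on the board. The level is B3LYP-D3(BJ)/def2-SVP in the gas phase, the energies are given in electronic energy and a barrier is counted from the complex of the two partners, unless something else is named. By bond order is meant the Wiberg bond order in the IAO basis, by charge the IAO charge.

Let us keep our eyes on the two travelling hydrogens, H1 between N1 and O9, and H3 between B3 and C7. Once 24% of the stretch of the path in which the bonds change lies behind, the electronic energy at B3LYP-D3(BJ)/def2-SVP in the gas phase has come to 4.2 kcal/mol above the complex of the two partners; H1-O9 measures 1.62 Å (bond order 0.12), H3-C7 measures 1.81 Å (0.14), H1-N1 measures 1.05 Å (0.77), B3-H3 measures 1.25 Å (0.81).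

Where does the transition state lie? The transition state lies at 45% of the stretch of the path in which the bonds change.

How high is the barrier? The calculation finds a barrier that comes to 6.2 kcal/mol in electronic energy above the complex of the two partners at B3LYP-D3(BJ)/def2-SVP in the gas phase. Beside it stands a barrier that comes to 9.9 kcal/mol in electronic energy above the complex of the two partners at ωB97M-V/def2-TZVP//B3LYP-D3(BJ)/def2-SVP in the gas phase.

What do the four bonds on our list show at that saddle point? At the transition state the four forming and breaking bonds stand, on average, at 34% of their change in bond order; under 40% counts as early and over 60% as late, so it is early; the per cent of the stretch measures something else, the place on the way.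

Do H1-O9 and H1-N1, the two bonds at H1, change together or one after the other? Along the path H1-O9 and H1-N1 change together. The path has a single stage.

And the two bonds at H3, how do they stand against each other at the saddle point? At the transition state, B3-H3 and H3-C7 are about equally far along.

How do the two breaking bonds, B3-H3 and H1-N1, compare there? At the transition state, H1-N1 is less advanced than B3-H3.

And the two forming bonds, H3-C7 and H1-O9? At the transition state, H1-O9 is less advanced than H3-C7.

We go back now to O9 and C7 and to the hydrogens they take up, H1 and H3, on the far side of the saddle point. Once 96% of the stretch of the path in which the bonds change lies behind, the electronic energy at B3LYP-D3(BJ)/def2-SVP in the gas phase has come to 16.4 kcal/mol below the complex of the two partners; H1-O9 measures 0.97 Å (bond order 0.79), H3-C7 measures 1.11 Å (0.88), H1-N1 measures 1.88 Å (0.07), B3-H3 measures 1.96 Å (0.06). From the point at 96% of that stretch the energy has 7.0 kcal/mol yet to fall to the minimum at the product end of the path. The step carries a reaction energy of -23.4 kcal/mol in electronic energy between the minima at the two ends of the path at B3LYP-D3(BJ)/def2-SVP in the gas phase.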